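`C[N+:8](C)([CH2-:9])[CH2:1][CH2:2]C(F)(F)F`

Which of the bonds H2-C9, H2-C2 and C1-N8 are made and which are broken in `C[N+:8](C)([CH2-:9])[CH2:1][CH2:2]C(F)(F)F>>C[N:8](C)[CH3:9].FC(F)(F)[CH:2]=[CH2:1]`, and what stands on each side of the step?

The step drawn here, read from left to right, is an alpha',beta elimination of a free ammonium ylide over five centres, the ylide carbon taking the beta hydrogen, giving an alkene and a tertiary amine.

H2-C9 is the new bond, and H2-C2 and C1-N8 are the two bonds that break. C2-C1, a single bond on the left, rises to a double bond on the right. The five centres of the step are H2, C9, N8, C1 and C2.

The left side is one molecule, `[CH2-:9][N+:8](C)(C)[CH2:1][CH2:2]C(F)(F)F`. It is neutral overall, with a positive formal charge on N8 and a negative formal charge on C9, the carbon of its methylene end. Two methyl groups sit on N8. C1 is a methylene carbon, and C2 bears the trifluoromethyl group, H2 and a second hydrogen that has no label.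

The right side is two uncharged molecules. One is trimethylamine, `C[N:8](C)[CH3:9]`, in which N8 is a tertiary nitrogen with no formal charge and C9 is a methyl carbon holding the former H2. The other is the alkene `[CH2:1]=[CH:2]C(F)(F)F`, with C1 as its methylene end and C2 as its inner carbon, which holds one hydrogen.

Each reaction energy is the difference between the separate, relaxed molecules of the two sides: what the product side has, less what the reactant side has; the class is one in which one molecule becomes two; geometries, harmonic frequencies and energies are all computed at B3LYP-D3(BJ)/def2-SVP in the gas phase. The electronic reaction energy of this step, -38.6 kcal/mol, becomes -41.5 kcal/mol with zero-point energy: the correction amounts to -2.9 kcal/mol. Every vibration keeps some energy even at absolute zero, its zero-point energy; two molecules made from one have fewer vibrations together than the one had. Over 8,144 computed steps of every class in which one molecule becomes two (up to 24 non-hydrogen atoms), the corrections centre on a median of -3.8 kcal/mol, with four in five between -5.0 kcal/mol and -2.4 kcal/mol; so a step of no known class is estimated by its electronic reaction energy less 3.8 kcal/mol, with 1.4 kcal/mol as the margin. Within the class, over 34 counted steps, the correction has its median at -3.4 kcal/mol; -3.7 kcal/mol to -3.0 kcal/mol holds four of five; the step told here stands over that range. For a further step of the class: take 3.4 kcal/mol off its electronic reaction energy to obtain the one with zero-point energy; margin 0.4 kcal/mol, as far as that range reaches from the median; such a margin covers the correction alone and says nothing of how accurate either reaction energy is. On this step, by the count of molecules alone, -38.6 kcal/mol less 3.8 kcal/mol gives -42.4 kcal/mol, 0.9 kcal/mol from the computed -41.5 kcal/mol: inside the count's margin of 1.4 kcal/mol. With the class's median instead, -38.6 kcal/mol less 3.4 kcal/mol makes -42.0 kcal/mol, 0.5 kcal/mol away from the computed -41.5 kcal/mol, outside the class's margin of 0.4 kcal/mol; on this step the class's rule is the closer of the two.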